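The 3-chloropropyl member: `FC(F)(F)[C:7](=[O:8])[O:5][CH2:2][CH2:4]CCl>>FC(F)(F)[C:7]([OH:8])=[O:5].ClC[CH:4]=[CH2:2]`

The 3,3-dimethylbutyl member: `CC(C)(C)[CH2:4][CH2:2][O:5][C:7](C(F)(F)F)=[O:8]>>CC(C)(C)[CH:4]=[CH2:2].FC(F)(F)[C:7](=[O:5])[OH:8]`

One class holds both reactions shown: taken from left to right as drawn, either one is an ester pyrolysis (syn elimination of an acid from a carboxylic or carbonic ester).

Both the 3-chloropropyl member and the 3,3-dimethylbutyl member start from a single trifluoroacetate ester and end with the same acid. In each ester, O5 links the carbonyl carbon C7 to the chain carbon C2, O8 is the carbonyl oxygen, and C4, the next chain carbon along from C2, carries the former H4. On the right-hand side of each reaction stand two separate molecules: trifluoroacetic acid and an alkene built on C4 and C2. H4-O8 forms, which gives the acid its hydroxyl group on O8. H4-C4 and C2-O5 break. C4-C2 rises to a double bond, O5-C7 rises to a double bond, and C7-O8 drops to a single bond. The one group that changes from member to member stands on C4, an atom whose bonds change, on both sides of the arrow. The 3-chloropropyl member has a chloromethyl group there, its chlorine on the carbon bonded to C4, and its alkene is allyl chloride. The 3,3-dimethylbutyl member has a tert-butyl group there, its central carbon bonded to C4 and bearing three methyl groups.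

Gas phase and electronic energy are common to the four reaction energies; a reaction energy is, for both members, the difference between the separate, relaxed molecules of the two sides, left-hand side subtracted from right-hand side; at neither level is a structure relaxed again: reactants and products stand as optimised at B3LYP-D3(BJ)/def2-SVP; two reaction energies within 1.0 kcal/mol of each other are too close to call; otherwise the more negative one is named as the lower.

Taken at M06-2X/def2-TZVP, the reaction energy is 20.1 kcal/mol in the 3-chloropropyl member's case and 18.8 kcal/mol in the 3,3-dimethylbutyl member's; the difference comes to 1.3 kcal/mol, and the lower value belongs to the 3,3-dimethylbutyl member.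

At ωB97M-V/def2-TZVP the 3-chloropropyl member shows a reaction energy of 19.5 kcal/mol, the 3,3-dimethylbutyl member one of 18.6 kcal/mol; the two differ by 0.9 kcal/mol: too close to call.

Run the 3,3-dimethylbutyl member's reaction forwards and the 3-chloropropyl member's backwards, on paper: the energy of that exchange is the 3,3-dimethylbutyl member's reaction energy less the 3-chloropropyl member's.

The step from M06-2X/def2-TZVP to ωB97M-V/def2-TZVP changes the reaction energy of the 3-chloropropyl member by -0.6 kcal/mol and that of the 3,3-dimethylbutyl member by -0.2 kcal/mol; that takes the difference from -1.3 kcal/mol to -0.9 kcal/mol: a change of 0.4 kcal/mol.

The count for this class covers 202 pairs built from 216 reactions: 0.3 kcal/mol is the median size of a difference's change, 0.3 kcal/mol that of a reaction energy's shift; in eight pairs out of ten the change is 0.8 kcal/mol or less; for the 122 pairs that can be ranked at M06-2X/def2-TZVP, the ranking at ωB97M-V/def2-TZVP is the same in 110, reversed in none and too close to call in 12; this pair is one of the pairs counted for the class.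

On a further pair from this class, the difference at M06-2X/def2-TZVP is kept as the estimate at ωB97M-V/def2-TZVP, with 0.8 kcal/mol either way covering eight cases out of ten; of the 122 ranked pairs the ranking survives in 110; here the difference is no steadier than a single reaction energy, whose median shift is 0.3 kcal/mol against 0.3 kcal/mol; whether either level is right in itself, these counts do not say.

This pair: a change of 0.4 kcal/mol in the difference, within the 0.8 kcal/mol that covers eight pairs in ten; the ranking that can be given at M06-2X/def2-TZVP, with the 3,3-dimethylbutyl member lower, is too close to call at ωB97M-V/def2-TZVP.

How often such an estimate holds was counted on some computed cases of the class; for further cases it may hold less often.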